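`COC[C@@:7]1(C)[O:8][O:4][O:9][CH2:3]1`

Two bonds break, C7-C3 and O4-O9, in `COC[C@@:7]1(C)[O:8][O:4][O:9][CH2:3]1>>[O:9]=[CH2:3].COC/[C:7](C)=[O+:8]\[O-:4]`. No new pair of atoms is joined. The step drawn here, read from left to right, is a cycloreversion of a primary ozonide to a carbonyl oxide and a carbonyl compound.

What is the reactant? It is a five-membered ring of two carbons and three oxygens, running through C7, O8, O4, O9 and C3, with the three oxygens in an unbroken chain. C3 is a methylene carbon bonded to O9. C7 is a stereocentre bearing a methyl group and a methoxymethyl group beside its ring bonds to O8 and C3.

What comes apart? The ring opens into two molecules. One is formaldehyde, where O9-C3 rises to a double bond. The other is the carbonyl oxide, where C7-O8 rises to a double bond, O8 bears a formal positive charge and the terminal O4 a formal negative charge.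

Barriers from the reactant at its lowest located minimum, in electronic energy, in the gas phase, on geometries optimised at B3LYP-D3(BJ)/def2-SVP. 16.0 kcal/mol at B3LYP/def2-SVP, 15.5 kcal/mol at B3LYP-D3(BJ)/def2-SVP: this step's barrier moves by -0.5 kcal/mol between the two. For that change the class's median is -0.3 kcal/mol over 31 steps computed alike; eight of ten lie between -0.8 kcal/mol and +0.1 kcal/mol; this step lies inside that span. In the median the class hardly moves, by -0.3 kcal/mol: what matters is the allowance; what carries over to a next step computed alike is the barrier at B3LYP/def2-SVP plus the class's median, with an allowance of 0.5 kcal/mol, as an estimate of the barrier at B3LYP-D3(BJ)/def2-SVP: the sum lay that near in eight of ten or more of the steps counted. For this step the sum of 16.0 kcal/mol and the median is 15.7 kcal/mol; the barrier at B3LYP-D3(BJ)/def2-SVP is 15.5 kcal/mol, 0.2 kcal/mol away, within the allowance; without the median the distance is 0.5 kcal/mol. This step belongs to the 31 steps counted.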